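In `C[C@:9]1(C(F)F)[CH2:6][C:7](=O)[O:4]1>>C[C:9](C(F)F)=[O:4].O=[C:7]=[CH2:6]`, two bonds have to break: C6-C9 and O4-C7. No bond forms between atoms that were apart. C6-C7 rises to a double bond, and C9-O4 rises to a double bond. The reactant `C[C@]1(C(F)F)CC(=O)O1` is a four-membered ring, and it comes apart into `CC(=O)C(F)F` and `C=C=O`.

What has to be known before anyone quotes a barrier for this ring opening? Which kind of energy is meant, counted from which structure? Which level of theory stands behind the figure, and which medium? How far apart do the answers lie when each of these choices is changed?

A starting point has to be fixed: barriers are counted from the reactant at its lowest located minimum; unless something else is named they are given in electronic energy, in the gas phase, at ωB97M-V/def2-TZVP//B3LYP-D3(BJ)/def2-SVP. The bare electronic energy gives a 58.3 kcal/mol barrier in electronic energy above the reactant at its lowest located minimum at ωB97M-V/def2-TZVP//B3LYP-D3(BJ)/def2-SVP in the gas phase.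

What happens once the vibrations enter the count? With the zero-point term included, the calculation has a 55.2 kcal/mol barrier in electronic energy with zero-point energy above the reactant at its lowest located minimum at ωB97M-V/def2-TZVP//B3LYP-D3(BJ)/def2-SVP in the gas phase. Enthalpy is the next kind to ask about, and it comes to a 55.8 kcal/mol barrier in enthalpy above the reactant at its lowest located minimum at ωB97M-V/def2-TZVP//B3LYP-D3(BJ)/def2-SVP in the gas phase. For free energy, the computed figure is a 54.5 kcal/mol barrier in free energy (harmonic, 1 atm) above the reactant at its lowest located minimum at ωB97M-V/def2-TZVP//B3LYP-D3(BJ)/def2-SVP in the gas phase.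

That figure treats every vibration as harmonic, so the soft ones deserve a second look. The treatment of low modes after Grimme places the entropy of each vibration between that of a harmonic oscillator and that of a free rotor, nearer the rotor the softer the vibration, while zero-point energy and enthalpy stay harmonic. This treatment yields a 54.5 kcal/mol barrier in free energy (low modes after Grimme, 1 atm) above the reactant at its lowest located minimum at ωB97M-V/def2-TZVP//B3LYP-D3(BJ)/def2-SVP in the gas phase.

What does the standard state do? Taken at the other standard state, the two treatments stand at a 54.5 kcal/mol barrier in free energy (harmonic, 1 M) above the reactant at its lowest located minimum at ωB97M-V/def2-TZVP//B3LYP-D3(BJ)/def2-SVP in the gas phase and a 54.5 kcal/mol barrier in free energy (low modes after Grimme, 1 M) above the reactant at its lowest located minimum at ωB97M-V/def2-TZVP//B3LYP-D3(BJ)/def2-SVP in the gas phase.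

Now the method itself: what do other levels make of identical structures? Keeping the structures of the saddle point and of the minima on both sides as B3LYP-D3(BJ)/def2-SVP gave them, the barrier in electronic energy above the reactant at its lowest located minimum in the gas phase is 54.3 kcal/mol at B3LYP-D3(BJ)/def2-SVP, 54.9 kcal/mol at B3LYP/6-31G(d), 58.4 kcal/mol at M06-2X/def2-TZVP, 59.4 kcal/mol at ωB97X-D/def2-TZVP and 58.3 kcal/mol at ωB97M-V/def2-TZVP. Each of these can be checked against the level that produced the geometry. Going from B3LYP-D3(BJ)/def2-SVP to B3LYP/6-31G(d)//B3LYP-D3(BJ)/def2-SVP, in electronic energy in the gas phase, moves the barrier, counted from the reactant at its lowest located minimum, by 0.6 kcal/mol, which counts as about the same. Going from B3LYP-D3(BJ)/def2-SVP to M06-2X/def2-TZVP//B3LYP-D3(BJ)/def2-SVP, in electronic energy in the gas phase, raises the barrier, counted from the reactant at its lowest located minimum, by 4.0 kcal/mol. Going from B3LYP-D3(BJ)/def2-SVP to ωB97X-D/def2-TZVP//B3LYP-D3(BJ)/def2-SVP, in electronic energy in the gas phase, raises the barrier, counted from the reactant at its lowest located minimum, by 5.1 kcal/mol.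

One question remains: what does a surrounding continuum do to the barrier? Two solvents and two models can be put to the test. Going from the gas phase to a conductor-like polarizable continuum model of toluene at B3LYP-D3(BJ)/def2-SVP, in electronic energy, moves the barrier, counted from the reactant at its lowest located minimum, by 1.0 kcal/mol, which counts as about the same, and going from the gas phase to the SMD (solvation model based on density) continuum model of toluene at B3LYP-D3(BJ)/def2-SVP, in electronic energy, raises the barrier, counted from the reactant at its lowest located minimum, by 1.3 kcal/mol. Going from the gas phase to a conductor-like polarizable continuum model of acetonitrile at B3LYP-D3(BJ)/def2-SVP, in electronic energy, raises the barrier, counted from the reactant at its lowest located minimum, by 1.8 kcal/mol, and going from the gas phase to the SMD (solvation model based on density) continuum model of acetonitrile at B3LYP-D3(BJ)/def2-SVP, in electronic energy, raises the barrier, counted from the reactant at its lowest located minimum, by 2.2 kcal/mol.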